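Which bonds change when this cyclic ketone gives off carbon monoxide, and how high is its barrier?

Let us start from the drawing, `COC(=O)[C:8]1=[C:1](C(=O)OC)[CH2:2][C:6](=[O:9])[CH2:3]1>>COC(=O)[C:8]([C:1](C(=O)OC)=[CH2:2])=[CH2:3].[C-:6]#[O+:9]`, and take the groups around the reacting atoms. The carbonyl carbon C6 carries O9 and has two methylene neighbours, C2 and C3. C2 is bonded to C1, and C3 is bonded to C8. C1 and C8 are the two carbons of the ring double bond, and each bears a methyl ester group. The ring has five carbon atoms. The step drawn here, read from left to right, is a cheletropic loss of carbon monoxide from a cyclic ketone to a diene.

Two bonds break, C2-C6 and C3-C6, and both belong to the carbonyl carbon, so C6 ends up bonded to O9 alone. The drawing shows C6-O9 as a double bond in the ketone and as a triple bond in carbon monoxide, with a formal negative charge on C6 and a formal positive charge on O9. C2-C1 rises to a double bond, and C8-C3 rises to a double bond, while C1-C8 drops to a single bond. The diene is an open chain of four carbons, C2, C1, C8 and C3, with methylene ends at C2 and C3 and an ester group on each of the inner carbons, C1 and C8.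

Barriers are heights above the reactant at its lowest located minimum; barriers are told in electronic energy, at B3LYP-D3(BJ)/def2-SVP; every structure stays as optimised in the gas phase; a solvent model changes the energy alone. This step's barrier is 52.9 kcal/mol in the gas phase and 54.0 kcal/mol in a conductor-like polarizable continuum model of toluene; the shift with the change of medium is +1.1 kcal/mol. Across the 453 steps counted in this class, the median of the shifts is +1.1 kcal/mol, and +0.6 kcal/mol to +1.4 kcal/mol is the span of eight in ten; this step belongs to those counted and lies within that span. Should a further step of the class come up, add 1.1 kcal/mol to its barrier in the gas phase to estimate the one in the conductor-like model of toluene; the margin on that is 0.5 kcal/mol, the farthest that the span runs from its median; what the margin covers is the shift's spread among the counted steps, not a model's error. For the step at hand, 52.9 kcal/mol plus 1.1 kcal/mol gives 54.0 kcal/mol, the very value computed in the conductor-like model of toluene, to the tenth; had nothing been added, 1.1 kcal/mol would lie between the two.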